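`C1CO[B:9]([CH2:8][CH:5]=[CH2:6])O1.FC(F)(F)[CH:4]=[O:1]`

Six atoms make up the ring in which the bonds change, B9, C8, C5, C6, C4 and O1, in the step `C1CO[B:9]([CH2:8][CH:5]=[CH2:6])O1.FC(F)(F)[CH:4]=[O:1]>>FC(F)(F)[C@@H:4]([CH2:6][CH:5]=[CH2:8])[O:1][B:9]1OCCO1`.

As drawn, from left to right, this step is an allylboration of an aldehyde.

On the left stands `[CH2:6]=[CH:5][CH2:8][B:9]1OCCO1`, in which B9 belongs to a five-membered ring of boron, two oxygen atoms and two carbon atoms, and bears a three-carbon chain through C8. In that chain C8 is a methylene carbon, C5 carries one hydrogen, and C6 is the methylene end of the double bond C6-C5. Beside it stands `[O:1]=[CH:4]C(F)(F)F`, trifluoroacetaldehyde, whose carbonyl carbon C4 bears one hydrogen and the trifluoromethyl group; O1 is its carbonyl oxygen. On the right stands a single molecule, `[CH2:8]=[CH:5][CH2:6][C@@H:4]([O:1][B:9]1OCCO1)C(F)(F)F`. Two bonds are new in it: C6-C4 forms between the end of the chain and the carbonyl carbon, and B9-O1 forms between boron and the carbonyl oxygen. C8-B9 breaks, and the chain is bound through C6 on the product side. O1-C4 drops to a single bond. C6-C5 drops to a single bond as well, and C5-C8 rises to a double bond, which makes C8 the methylene end of the chain in the product. C4 is drawn as a stereocentre of one defined configuration.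

A reaction energy here is the product side's energy less the reactant side's, taken between the separate, relaxed molecules of the two sides; energies, geometries and harmonic frequencies alike come from B3LYP-D3(BJ)/def2-SVP, gas phase; throughout this class two molecules become one. This step's reaction energy: -53.6 kcal/mol in electronic energy, -49.6 kcal/mol with zero-point energy; the correction is +4.0 kcal/mol. Zero-point energy is what vibrations hold even at absolute zero; two molecules end as one, so free motion has turned into further vibrations, and the product side holds more zero-point energy. Whatever the class, over 22,029 computed steps in which two molecules become one, the largest with 28 non-hydrogen atoms, the median correction is +4.5 kcal/mol, four in five from +3.4 kcal/mol to +5.6 kcal/mol; without a class to go by, the estimate is the electronic reaction energy plus 4.5 kcal/mol, give or take 1.1 kcal/mol. That margin comes from the classes counted, most of them cycloadditions, and holds less often outside them. In this one class 98 steps are counted: median correction +4.0 kcal/mol, four fifths of them between +3.3 kcal/mol and +4.6 kcal/mol; the step told here stands inside that range. The reaction energy with zero-point energy of a further step of this class is estimated by its electronic reaction energy plus 4.0 kcal/mol, the margin being 0.7 kcal/mol, that range's farthest reach from its median; the margins told here describe the correction's spread, not the reaction energy's accuracy. Here the rule by the count of molecules yields -49.1 kcal/mol and the calculation -49.6 kcal/mol: a gap of 0.5 kcal/mol, inside that rule's margin of 1.1 kcal/mol. With the class's median, -53.6 kcal/mol plus 4.0 kcal/mol, the estimate for this step, -49.6 kcal/mol, meets the computed value to the tenth; of the two the class's rule lands nearer.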